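The methyl member: `C/[CH:3]=[CH:4]/[CH:6]=[CH2:8].CC1(C)CC(C)(C)[C:1]1=[S:2]>>CC1(C)CC(C)(C)[C:1]12[C@H:3](C)[CH:4]=[CH:6][CH2:8][S:2]2`. The cyano member: `N#C/[CH:3]=[CH:4]/[CH:6]=[CH2:8].CC1(C)CC(C)(C)[C:1]1=[S:2]>>CC1(C)CC(C)(C)[C:1]12[C@H:3](C#N)[CH:4]=[CH:6][CH2:8][S:2]2`. Each of the two reactions drawn here, read from left to right, is a hetero-Diels-Alder reaction of a diene with a thiocarbonyl compound.

The one change between the two structures is the group on C3: a methyl group in the methyl member, a cyano group in the cyano member. That group stands directly on a reacting atom, an end of the diene that acquires a new bond to carbon. The diene is an open chain of four carbons, C3, C4, C6 and C8, with two double bonds, C3-C4 and C6-C8, linked through the single bond C4-C6; C8 is a terminal methylene carbon. The partner is the same molecule in both members: a thioketone built on a four-membered carbon ring. Its ring carbon C1 carries the double bond to sulfur, C1-S2, the two ring carbons next to C1 each carry two methyl groups, and the fourth ring atom is a methylene carbon. In each member the bond C3-C1 forms and the bond C8-S2 forms. C1-S2 drops to a single bond, C3-C4 drops to a single bond, C6-C8 drops to a single bond, and C4-C6 rises to a double bond. Each product is a spiro compound: a six-membered ring of C1, C3, C4, C6, C8 and S2 shares C1 with the four-membered carbon ring. C3 is a stereocentre as drawn, and it bears the methyl group or the cyano group, next to the spiro atom C1.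

The zero of both barriers is the separated molecules; the numbers compared are electronic energies in the gas phase; two barriers that lie 1.0 kcal/mol or less apart count as too close to call; both levels use one set of geometries, optimised at B3LYP-D3(BJ)/def2-SVP. At M06-2X/def2-TZVP the calculation gives 22.1 kcal/mol for the methyl member and 18.5 kcal/mol for the cyano member; the cyano member's is the lower by 3.6 kcal/mol. The barriers at ωB97M-V/def2-TZVP are 23.4 kcal/mol for the methyl member and 19.8 kcal/mol for the cyano member; the gap is 3.6 kcal/mol, and the lower barrier is the cyano member's. From M06-2X/def2-TZVP to ωB97M-V/def2-TZVP the methyl member's barrier moves by +1.3 kcal/mol and the cyano member's by +1.3 kcal/mol: taken as the cyano member's barrier less the methyl member's, the gap is -3.6 kcal/mol before the change and after, the same to the tenth. Over 31 counted pairs, made of 52 reactions of this class, a single barrier moves by a median of 0.7 kcal/mol, the gap of a pair by a median of 0.1 kcal/mol, signs left aside; eight of ten gaps stay within 0.2 kcal/mol; taken over the 16 pairs whose gap is called at M06-2X/def2-TZVP: the same order at ωB97M-V/def2-TZVP in 14, the other order in none, too close to call in 2; this pair is one of those counted. If a further pair of this class is in question, the gap at ωB97M-V/def2-TZVP is usually found within 0.2 kcal/mol of the gap at M06-2X/def2-TZVP; against a gap's 0.1 kcal/mol, a barrier's own median move is 0.7 kcal/mol: twice as much or more; these numbers are on the change of level alone, not on how true either level is. With 0.0 kcal/mol, the move of this pair's gap lies within the allowance of 0.2 kcal/mol; the cyano member has the lower barrier at M06-2X/def2-TZVP and at ωB97M-V/def2-TZVP alike: the order holds.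

How often such an estimate holds was counted on some computed cases of the class; for further cases it may hold less often.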